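In `O=c1o[cH:3][c:8](C(F)(F)F)[cH:2][cH:9]1.c1coc([C:5]#[CH:6])c1>>O=C1O[C@H:3]2[C:8](C(F)(F)F)=[CH:2][C@@H:9]1[C:5](c1ccco1)=[CH:6]2`, the trifluoromethyl group sits on C8 of the six-membered pyranone ring, and a furan ring sits on C5 of the alkyne. C8 lies between C3 and C2, each of which carries one hydrogen. C3 is bonded to the ring oxygen, and C9, which also carries one hydrogen, is bonded to the carbonyl carbon of the lactone. The four carbons C3, C8, C2 and C9 make up the diene of the ring, with its ends at C3 and C9. In the alkyne, C5 is joined to the furan carbon next to the furan oxygen, and C6 is the terminal carbon, with one hydrogen. The product shows which atoms meet: C9 is bonded to C5 and C3 to C6. The furan-bearing alkyne carbon thus sits on the ring carbon next to the carbonyl, and the terminal alkyne carbon sits on the ring carbon next to the ring oxygen. Two bonds form, C9-C5 and C3-C6, and no bond breaks as drawn. C2-C8 rises to a double bond, while C9-C2 and C8-C3 each drop to a single bond. C5-C6, a triple bond in the alkyne, stands as a double bond in the product. The trifluoromethyl group stays on C8, now an atom of the new double bond. C3 and C9 each carry four single bonds in the product and are its two bridgeheads. Three bridges link them: the lactone oxygen with its carbonyl carbon, the atoms C8 and C2, and the atoms C6 and C5. The new six-membered ring runs through C3, C8, C2, C9, C5 and C6.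

Each number in a solvent rests on single points at the gas-phase geometries, in electronic energy at B3LYP-D3(BJ)/def2-SVP, and is set against the gas phase; the barrier is counted from the complex of the two partners; up to 0.5 kcal/mol counts as about the same. For this step the calculation gives a barrier of 21.8 kcal/mol in the gas phase. Acetonitrile lowers the barrier by 1.3 kcal/mol in the conductor-like model and lowers it by 1.8 kcal/mol in SMD. Toluene lowers the barrier by 0.7 kcal/mol in the conductor-like model and lowers it by 1.5 kcal/mol in SMD. Acetonitrile leaves the barrier 0.6 kcal/mol below where toluene leaves it, both in the conductor-like model. Charges are IAO charges. The labelled atoms are the pyranone ring carbons C3, C8, C2 and C9 and the alkyne carbons C5 and C6; at them C9-C5 and C3-C6 form, C2-C8 rises to a double bond, C9-C2 and C8-C3 drop to single bonds, and C5-C6 passes from a triple to a double bond. Signs aside, the labelled atoms bear about as much charge at the transition state as at the reactant end of the path. Take 100 steps computed alike whose labelled atoms bear about as much charge, signs aside, at the transition state: acetonitrile in the conductor-like model lowers the barrier in 48 of them, leaves it about the same in 35 and raises it in 17; this step is among the 48 with the lower barrier; in SMD acetonitrile lowers this step's barrier. On the same geometries the more reliable ωB97M-V/def2-TZVP puts this step's gas-phase barrier about 10 kcal/mol higher than B3LYP-D3(BJ)/def2-SVP does, which would make it about 32 kcal/mol.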